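`CCOC(=O)[C:5]1=[C:6](C)[CH2:9][N:8]=[N:7][CH2:2]1>>CCOC(=O)[C:5]([C:6](C)=[CH2:9])=[CH2:2].[N:8]#[N:7]`

`COc1cccc([C:5]2=[C:6](C)[CH2:9][N:8]=[N:7][CH2:2]2)c1>>COc1cccc([C:5]([C:6](C)=[CH2:9])=[CH2:2])c1.[N:8]#[N:7]`

Each of the two reactions drawn here, read from left to right, is a retro-Diels-Alder loss of dinitrogen from a 3,6-dihydropyridazine to a diene.

The single change between the two structures is the group on C5. The ethoxycarbonyl member carries an ethyl ester there, attached through its carbonyl carbon. The 3-methoxyphenyl member carries a benzene ring, attached through a ring carbon, with the methoxy group meta to that link.

Each reactant is a six-membered ring. Going round it, C5 is double-bonded to C6, which bears a methyl group and is joined to the methylene carbon C9. C9 is joined to N8, N8 is double-bonded to N7, N7 is joined to the methylene carbon C2, and C2 closes the ring at C5.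

In both reactions two bonds break, C9-N8 and C2-N7, and no new link between atoms forms. The remaining changes lie along atoms that stay joined. C9-C6 rises to a double bond, and so does C5-C2. C6-C5 drops to a single bond. N7-N8 rises to a triple bond.

The changed group therefore sits on an atom whose two ring bonds change order, and directly next to C2, which parts from nitrogen.

The products are dinitrogen, made of N7 and N8, and an open-chain diene running C2, C5, C6, C9, with the changed group on C5 and the methyl group on C6.

The energies at both levels rest on the geometries optimised at B3LYP-D3(BJ)/def2-SVP; for either member a barrier is the height above the reactant at its lowest located minimum; electronic energy and the gas phase apply to every barrier here; which barrier is the lower is said only for gaps over 1.0 kcal/mol.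

At M06-2X/def2-TZVP, the ethoxycarbonyl member has a barrier of 12.7 kcal/mol and the 3-methoxyphenyl member one of 13.8 kcal/mol, a gap of 1.1 kcal/mol with the ethoxycarbonyl member as the lower.

The ethoxycarbonyl member's barrier stands at 14.2 kcal/mol and the 3-methoxyphenyl member's at 14.9 kcal/mol at ωB97M-V/def2-TZVP: 0.7 kcal/mol apart, and so too close to call.

From M06-2X/def2-TZVP to ωB97M-V/def2-TZVP the ethoxycarbonyl member's barrier moves by +1.5 kcal/mol and the 3-methoxyphenyl member's by +1.1 kcal/mol; taken as the 3-methoxyphenyl member's barrier less the ethoxycarbonyl member's, the gap is +1.1 kcal/mol at M06-2X/def2-TZVP and +0.7 kcal/mol at ωB97M-V/def2-TZVP, a move of 0.4 kcal/mol.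

Across 315 counted pairs of 253 reactions in this class, the same change of level moves a barrier by 1.1 kcal/mol in the median and a pair's gap by 0.2 kcal/mol, sizes without sign; eight of ten gaps move by 0.3 kcal/mol or less; 146 of the pairs have a gap that is called at M06-2X/def2-TZVP: at ωB97M-V/def2-TZVP the order is kept in 133 of these, turned round in none and too close to call in 13; this pair is one of those counted.

When a further pair of the class is taken up, the estimate of the gap at ωB97M-V/def2-TZVP is the gap at M06-2X/def2-TZVP, to within 0.3 kcal/mol in eight cases of ten; against a gap's 0.2 kcal/mol, a barrier's own median move is 1.1 kcal/mol: twice as much or more; these numbers leave aside how near either level comes to the truth.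

This pair's own move of the gap, 0.4 kcal/mol, lies beyond the 0.3 kcal/mol that covers eight cases of ten; the ethoxycarbonyl member has the lower barrier at M06-2X/def2-TZVP; at ωB97M-V/def2-TZVP the two are too close to call.

How often such an estimate holds was counted on some computed cases of the class; for further cases it may hold less often.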